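`CC[C:6](=[O:4])/[CH:7]=[C:3](/C)[O:1][C:5](=O)c1ccc(Cl)cc1>>CC/[C:6]([O:4][C:5](=O)c1ccc(Cl)cc1)=[CH:7]/[C:3](C)=[O:1]`

`CC[C:6](=[O:4])/[CH:7]=[C:3](/C)[O:1][C:5](=O)c1ccccc1Cl>>CC/[C:6]([O:4][C:5](=O)c1ccccc1Cl)=[CH:7]/[C:3](C)=[O:1]`

Read from left to right, both reactions drawn here are of one class: each is a 1,5-shift of an acyl group between the two oxygens of an enol ester of a 1,3-dicarbonyl compound.

The single change between the two structures is the position of the chlorine on the phenyl ring: in the 4-chlorophenyl member it stands on the ring carbon opposite the one bonded to C5, and in the 2-chlorophenyl member on a ring carbon adjacent to that one. The chlorophenyl group is attached directly to C5, the carbon that takes up O4 and releases O1. The chlorine is bonded to neither a reacting atom nor a neighbour of one.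

All else is common to both members. Each reactant is an enol ester. C3 carries a methyl group and O1 and is double-bonded to C7, which bears one hydrogen and is joined to the ketone carbon C6. C6 carries an ethyl group and the carbonyl oxygen O4. O1 is bonded to the acyl carbon C5, which has its own carbonyl oxygen. In both reactions O4-C5 forms and O1-C5 breaks. Along the chain, as drawn, C6-C7 rises to a double bond, C3-O1 rises to a double bond, O4-C6 drops to a single bond and C7-C3 drops to a single bond. Each product is an enol ester with the acyl group on O4, the ethyl group on the enol carbon C6 and a methyl ketone at C3.

The energies in both media rest on the geometries optimised in the gas phase; two barriers that lie 1.0 kcal/mol or less apart count as too close to call; a barrier means, for both members, the height above the reactant at its lowest located minimum; the kind of energy and the level stay the same throughout: electronic energy, at B3LYP-D3(BJ)/def2-SVP.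

In the gas phase one finds a barrier of 15.4 kcal/mol for the 4-chlorophenyl member and of 12.1 kcal/mol for the 2-chlorophenyl member, a gap of 3.3 kcal/mol with the 2-chlorophenyl member as the lower.

In a conductor-like polarizable continuum model of acetonitrile, the 4-chlorophenyl member has a barrier of 15.5 kcal/mol and the 2-chlorophenyl member one of 11.8 kcal/mol: the two lie 3.7 kcal/mol apart, and the 2-chlorophenyl member has the lower barrier.

From the gas phase to the conductor-like model of acetonitrile the 4-chlorophenyl member's barrier moves by +0.1 kcal/mol and the 2-chlorophenyl member's by -0.3 kcal/mol: the gap (the 2-chlorophenyl member's barrier less the 4-chlorophenyl member's) goes from -3.3 kcal/mol to -3.7 kcal/mol and so moves by 0.4 kcal/mol.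

With 311 pairs of 235 reactions of this class counted, the sizes of the moves have these medians: 0.5 kcal/mol for a barrier, 0.3 kcal/mol for a gap; for eight of ten gaps the move is 0.8 kcal/mol or less; the order that is called in the gas phase, in 175 pairs, stands in the conductor-like model of acetonitrile in 149, is turned round in none and is too close to call in 26; the count holds this pair too.

As for a further pair of this class, the gap in the gas phase carries over to the conductor-like model of acetonitrile as it is, within 0.8 kcal/mol in eight cases of ten; the barriers themselves move somewhat further: 0.5 kcal/mol in the median against 0.3 kcal/mol, less than twice as far; none of these numbers says how accurate the continuum model is.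

This pair's gap moves by 0.4 kcal/mol, within the 0.8 kcal/mol that eight of ten keep; the pair's order holds: the 2-chlorophenyl member has the lower barrier in the gas phase and in the conductor-like model of acetonitrile.

How often such an estimate holds was counted on some computed cases of the class; for further cases it may hold less often.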